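`[CH2:8]1[C@H:1]([CH2:4]Oc2ccc(F)c(c2)C)[CH2:5][CH2:2][C@H:3]([N:10]1[C:6](=O)[c:7]1cc(C)ccc1-n1nccn1)[CH3:9]`

Every bond stays in place on both sides of this step, the stereocentres C1 and C3 keep their configuration, and start and end are drawn alike: `[CH2:8]1[C@H:1]([CH2:4]Oc2ccc(F)c(c2)C)[CH2:5][CH2:2][C@H:3]([N:10]1[C:6](=O)[c:7]1cc(C)ccc1-n1nccn1)[CH3:9]`. The step is a piperidine ring passing out of its chair. The ring that moves is C8-C1-C5-C2-C3-N10. C5 and C2 are plain methylene links, and C8 is a methylene between C1 and N10. On C1 hangs C4, a methylene whose oxygen leads to a benzene ring bearing fluorine and a methyl group. C3, bonded to N10, carries the methyl group C9. N10 is also an amide nitrogen: it is bonded to the carbonyl carbon C6, and C6 to C7 of a benzene ring that carries a methyl group and, beside C7, a triazole ring. The drawing gives you these connections, yet it leaves the shape open. Behind the energies and coordinates stands a neural network potential named OrbMol v2. Where do the ring's substituents stand at the start? In the chair, C4 on C1 is equatorial and C9 on C3 is equatorial. What becomes of the ring? From the chair the ring goes over to a twist-boat. How deep is its fold at each point? The total pucker of the ring is 0.59 Å in the chair, 0.62 Å in the transition state and 0.74 Å in the twist-boat. And what does the amide nitrogen do along the way? In the chair the sum of the three bond angles at N10 is about 355°, at the saddle point 352°, in the twist-boat about 360°. How far does the amide unit bend? At the transition state the departure from flat about C6-N10 comes to about 35°. The potential imitates ωB97M-V with def2-TZVPD. What does the motion cost? Gas-phase electronic energy is meant, counted from the starting form. The ring crosses an 11.2 kcal/mol barrier. The path started from a single starting conformer. How does the end stand against the start? End minus start is -0.1 kcal/mol, too little to call one the lower. This is the first leg of a ring inversion; the way on to the other chair was not computed.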